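Around the reacting atoms of `[N-:9]=[N+:4]=[N:6][c:3]1cccc(Cl)[n:5]1`: C3 carries the azido group, attached through N6, and its ring neighbour N5 is the pyridine nitrogen. On the other side of N5 sits the ring carbon that bears the chlorine. So C3 and the chlorine-bearing carbon flank N5, and N5 itself carries no substituent. With the labels on, the reactant is `Clc1ccc[c:3]([N:6]=[N+:4]=[N-:9])[n:5]1`. The azido chain runs N6, N4, N9, with N9 as its free end; N4 is drawn with a formal plus charge and N9 with a formal minus charge. The remaining ring positions are three carbons that carry hydrogen and nothing else.

The whole change as drawn is `Clc1ccc[c:3]([N:6]=[N+:4]=[N-:9])[n:5]1>>Clc1ccc[c:3]2[n:6][n:4][n:9][n:5]12`. N5-N9 forms, and this new bond ties the free end of the chain to the pyridine nitrogen. C3-N6 gains double-bond character. No bond breaks and no atom leaves, so the product `Clc1cccc2nnnn12` is an isomer of the reactant, and it is drawn without formal charges.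

The product has a five-membered ring of four nitrogens and one carbon, fused to the six-membered ring. Going round the new ring, the atoms are C3, N6, N4, N9 and N5, with C3 and N5 as the fusion atoms. N6, N4 and N9 all sit in that ring and carry no substituent. The chlorine stays on its carbon, which is still bonded directly to N5, so in the product it stands right next to the fusion nitrogen. The three carbons with hydrogen stay where they were, on the far side of the six-membered ring.

As drawn, this reaction is an azide-tetrazole ring closure; a card of that class is counted over 40 such reactions that we have computed ourselves, each with a path that joins its two ends; all of them start from a 2-azidopyridine with a group at position 6. A barrier counts from the minimum at the reactant end of the path; all energies are electronic, at ωB97M-V/def2-TZVP//B3LYP-D3(BJ)/def2-SVP in the gas phase. The card's median barrier is 20.2 kcal/mol, and eight of ten of its barriers lie between 19.6 kcal/mol and 22.3 kcal/mol. The card's test on itself: each member is left out in turn and given the median of the others; the mean absolute error is 0.9 kcal/mol, and 88% of the estimates lie within two kcal/mol. The card's estimate for this reaction, made without it, comes to 20.2 kcal/mol. Its calculated barrier is 21.9 kcal/mol. Against the card's middle eight tenths this barrier lies inside the span. The estimate came out 1.7 kcal/mol too low, a miss larger than the card's mean error of 0.9 kcal/mol. At the saddle point, N5-N9 measures 1.89 Å to 1.98 Å in eight of ten of the card's reactions, 1.96 Å by the card's estimate and 1.93 Å in the calculation. By how far its bonds have changed, this is an early transition state.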